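`C[C:2]1=[C:5](c2ccccc2)[C@@H:4]2CC[C@H:7]1[C:8]2=[O:6]`

A methyl group sits on C2 and a phenyl group on C5 in the reaction `C[C:2]1=[C:5](c2ccccc2)[C@@H:4]2CC[C@H:7]1[C:8]2=[O:6]>>C[C:2]1=[CH:7]CC[CH:4]=[C:5]1c1ccccc1.[C-:8]#[O+:6]`. C2 and C5 are the two ends of the carbon-carbon double bond of the reactant, a ketone. C2 is also joined to C7, and C5 to C4. Two methylene groups in a row link C4 to C7, and the six-membered carbon ring of the ketone holds these two methylene groups and the double bond. The carbonyl carbon C8, double-bonded to O6, forms a second link between C4 and C7, and it carries no further group. In the reaction, C4-C8 breaks and C7-C8 breaks, two bonds lost at the carbonyl carbon. C8 departs with O6 as carbon monoxide, drawn with a triple bond C8-O6, a negative formal charge on C8 and a positive one on O6. The ring that stays behind is a diene. In it, C4-C5 rises to a double bond, C2-C7 rises to a double bond, and C5-C2 drops to a single bond. C4 and C7 now each bear one hydrogen and one double bond in place of the link to C8.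
Of this reaction's class 53 reactions are computed by us and summarised on a card (the numbers of one class's reactions, counted together); each is, as drawn, a cheletropic loss of carbon monoxide from a cyclic ketone to a diene; these reactions all start from a norborn-2-en-7-one with hydrogen or a methoxy, methoxycarbonyl, methyl, phenyl or trifluoromethyl group on a double-bond carbon of the ring; their size: 14 to 20 non-hydrogen atoms in all. The card's reactions differ from one another in the group on the other double-bond carbon. All energies here are electronic, at ωB97M-V/def2-TZVP//B3LYP-D3(BJ)/def2-SVP in the gas phase, and a barrier is measured from the minimum at the reactant end of the path. Half of the card's barriers lie under 37.9 kcal/mol, half over it; the middle eight tenths reach from 36.0 kcal/mol to 39.9 kcal/mol. As an estimate for a member left out, the median of the others has a mean absolute error of 1.2 kcal/mol; for 81% of the members it lies within two kcal/mol. The estimate for this reaction is 37.9 kcal/mol: the median of the members beside it. 39.4 kcal/mol is the barrier from this reaction's own calculation. That lies inside the span of the card's middle eight tenths. 1.5 kcal/mol too low: so the estimate came out, a miss about as large as the card's mean error of 1.2 kcal/mol. Of the two breaking bonds the card counts, in each reaction, the shorter and the longer; at the saddle point, eight of ten of the card's reactions show the shorter breaking bond (C4-C8 here) at 2.03 Å to 2.10 Å; estimate 2.07 Å, calculation 2.04 Å; eight of ten of the card's reactions show the longer breaking bond (C7-C8 here) at 2.11 Å to 2.23 Å; estimate 2.14 Å, calculation 2.16 Å.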